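Two bonds have to be made in `CC(C)/[CH:2]=[S+:6]/[O-:9].CCO[C:3](C)=[CH2:5]>>CCO[C@@:3]1(C)[O:9][S:6][C@@H:2](C(C)C)[CH2:5]1`: C2-C5 and O9-C3. As drawn, from left to right, this step is a 1,3-dipolar cycloaddition of a sulfine (a thiocarbonyl oxide) to an alkene. The sulfine is `CC(C)/[CH:2]=[S+:6]/[O-:9]`. Its carbon C2 carries one hydrogen and an isopropyl group and is joined by a double bond to S6. S6 bears the formal positive charge and a single bond to O9, which bears the formal negative charge. C2, S6 and O9 form the reacting chain of this partner, with C2 and O9 as its two ends. The alkene is `CCO[C:3](C)=[CH2:5]`. Its carbon C3 carries a methyl group and the oxygen of an ethoxy group, and C5 is a methylene end with two hydrogens. As drawn, the carbon end of the sulfine, C2, is joined to the methylene end C5, and the oxygen end of the sulfine, O9, is joined to the substituted carbon C3. The C2-S6 double bond drops to a single bond, and the C5-C3 double bond drops to a single bond. S6-O9 is drawn as a single line on both sides of the arrow, and the product is drawn with neither formal charge. At the saddle point the reacting atoms form a ring of five atoms, and the transition state is exo. Endo and exo go by the alkene's methyl group here, and not by its ether group. The product is `CCO[C@@:3]1(C)[O:9][S:6][C@@H:2](C(C)C)[CH2:5]1`, with a new saturated ring of five atoms. In it C3 bears O9, C5, the methyl group and the ethoxy group, C2 bears S6, C5, a hydrogen and the isopropyl group, and S6 has two single bonds. Gas phase, electronic energies, barriers from the separated molecules; the geometries come from B3LYP-D3(BJ)/def2-SVP. From B3LYP/def2-SVP to B3LYP-D3(BJ)/def2-SVP this step's barrier goes from 13.3 kcal/mol to 3.1 kcal/mol: by -10.2 kcal/mol. Eight of ten of the 423 steps of its class computed alike show a move between -12.4 kcal/mol and -8.1 kcal/mol, with a median of -10.3 kcal/mol: this step lies inside that span. What to allow for on a next step of this class computed alike: 2.2 kcal/mol around the barrier at B3LYP/def2-SVP with the class's median added, as in eight of ten or more of these steps. This step's own sum, 3.0 kcal/mol, misses its barrier at B3LYP-D3(BJ)/def2-SVP by 0.1 kcal/mol: within the allowance. The def2-SVP basis is too small for the bonds of oxidised sulfur. On the same geometries the more reliable ωB97M-V/def2-TZVP gives this step a barrier of 15.0 kcal/mol.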